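Every bond stays in place across this step, and the start and the end share one drawing. In each the step is a turn around the bond that joins two aromatic rings, by way of the flat form. I take all my numbers from one calculation. The source of both geometries and energies is OrbMol v2, a neural network potential. I look first at `C[n:3]1nc[cH:8][c:5]1-[c:1]1[s:4]c(NCc2c(F)ccc3c2CCO3)n[c:6]1[CH3:7]`, molecule A. C1-C5 joins a thiazole ring to a pyrazole ring. The thiazole ring also carries an amino link, and a methylene group leads from it to a fluorinated dihydrobenzofuran. Next to the axis of molecule A, C6 bears a methyl group, S4 is bare, N3 bears a methyl group and C8 bears a hydrogen. Next I take `Cc1cc[cH:13][c:10](-[n:9]2[n:11]nc(C(=O)Nc3ccc4ccccc4n3)[c:16]2[CH3:12])[c:14]1C`, molecule B. N9-C10 joins a triazole ring to a benzene ring. The triazole ring also carries an amide, and the amide nitrogen leads to a quinoline. Next to the axis of molecule B, N11 is bare, C16 bears a methyl group, C13 bears a hydrogen and C14 bears a methyl group. The benzene ring holds a second methyl group on the carbon beside C14. Last comes `Cc1c[c:18](C)[c:24](-[n:17]2[c:22]([CH3:21])cc(=O)c(-c3nnc(Nc4cccc(C(F)(F)F)c4)s3)[n:23]2)[cH:20]c1`, molecule C. N17-C24 joins a pyridazinone ring to a benzene ring. The pyridazinone ring also carries a thiadiazole, and an amino link leads from that to a trifluoromethylphenyl ring. Of the four atoms beside the axis of molecule C, C18 bears a methyl group, C20 bears a hydrogen, C22 bears a methyl group and N23 is bare. A further methyl group sits opposite C24 on the benzene ring. How do the barriers rank? The potential stands in for ωB97M-V with def2-TZVPD. I walk the first one through the turn. Going through the plane brings C6 of molecule A past C8 and S4 past N3. The twist about C1-C5 of molecule A goes from about 65° before the turn to 0° at the saddle and to about 65° after the turn. At the transition state, where C6 of molecule A meets C8, H7···H8 is down to 2.22 Å. I want the energy now. Barriers count from the starting form, in gas-phase electronic energy. I read a 3.6 kcal/mol barrier for molecule A. Each barrier comes from one starting conformer only. End minus start of molecule A comes to 0.1 kcal/mol, and the two count as level. I move on to the second turn. In the flat form of molecule B C16 lines up with C13, and N11 with C14. Before the turn the angle between the two ring planes of molecule B is about 70°, at the transition state 0°, after the turn about 70°. Where C16 of molecule B passes C13, H12···H13 closes to 2.01 Å at the saddle. I find a climb of 10.9 kcal/mol to the saddle point for molecule B. The end minus the start of molecule B is 0.0 kcal/mol, too little to call one the lower. I repeat the walk for the last one. Going through the plane brings C22 of molecule C past C20 and N23 past C18. The angle between the two ring planes of molecule C is about 75° before the turn, 1° at the transition state and about 75° after the turn. Where C22 of molecule C passes C20, H21···H20 closes to 1.89 Å in the transition structure. I get a saddle point 17.1 kcal/mol above the start for molecule C. End minus start of molecule C comes to 0.0 kcal/mol, and the two count as level. Now I note the limits of my set. One transition state was located for each molecule, and others may exist. I also glance back at the far ends of my drawings. The molecules differ in more than the groups next to the axis. I line the numbers up. The barriers rise in the order molecule A, molecule B, molecule C.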